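`c1n[cH:2][n:7][n:8][cH:3]1.C[Si](C)(C)C[C:4]#[CH:1]`

C3-C4 and C2-C1 are the two bonds to be made, and C3-N8 and N7-C2 the two to be broken, in `c1n[cH:2][n:7][n:8][cH:3]1.C[Si](C)(C)C[C:4]#[CH:1]>>C[Si](C)(C)C[c:4]1[cH:3]cn[cH:2][cH:1]1.[N:8]#[N:7]`. The step drawn here, read from left to right, is a Diels-Alder reaction of a triazine or pyridazine with an alkyne in which dinitrogen leaves in the same kinetic step. From the saddle point the path followed at this level leads down to the aromatic ring and dinitrogen and passes the bicyclic adduct's geometry without stopping at a minimum. The triazine `c1[cH:3][n:8][n:7][cH:2]n1` is a six-membered ring in which N8 and N7 are neighbours. C3 is bonded to N8 and C2 to N7, and each of these two carbons bears one hydrogen. C2 is also bonded to a further ring nitrogen, which carries no label, and C3 to the one unlabelled ring carbon, the neighbour of that nitrogen. The alkyne `[CH:1]#[C:4]C[Si](C)(C)C` is terminal: C1 bears one hydrogen, and C4 bears a methylene group that carries a trimethylsilyl group. C4-C1 is the triple bond of this alkyne. N8 and N7 leave the ring as dinitrogen, `[N:8]#[N:7]`, and N8-N7 is the triple bond of that molecule. The new six-membered aromatic ring is that of the pyridine `C[Si](C)(C)C[c:4]1[cH:3]cn[cH:2][cH:1]1`, in which C4-C1 is a ring bond. C4 now bears the methylene group and stands para to the ring nitrogen, while C3, C2 and C1 each bear one hydrogen. One level throughout, B3LYP-D3(BJ)/def2-SVP, geometries and harmonic frequencies included; 298.15 K, ideal gases at 1 atm each; in this class two molecules meet at the saddle point; each barrier is taken from the separated molecules. The Gibbs free energy of activation is the electronic barrier plus the changes in zero-point energy and thermal enthalpy, plus the entropy term, which is minus the temperature times the change in entropy. The electronic barrier of this step, 18.2 kcal/mol, becomes 32.7 kcal/mol in free energy: the correction amounts to +14.5 kcal/mol. Two molecules become one unit at the saddle point, so free motion turns into vibration: the entropy term alone comes to +14.0 kcal/mol. Among 40 steps of this class the correction runs from +12.2 kcal/mol to +14.7 kcal/mol in four cases of five, with +13.8 kcal/mol as its median; the step told here lies inside that range. On a further step of the class add 13.8 kcal/mol to the electronic barrier and keep a margin of 1.6 kcal/mol: that held in at least four of five counted steps. Here: 32.0 kcal/mol by the sum, 32.7 kcal/mol by the calculation: 0.7 kcal/mol apart, inside the margin.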